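Let us start with what stands on the board, `C[Si](C)(C)C[CH2:3]/[CH:5]=[CH:1]\[CH:7]=[CH2:2]>>C[Si](C)(C)C/[CH:3]=[CH:5]\[CH:1]=[CH:7]/[CH3:2]`. C3 is a saturated carbon that carries H3 and, next to it, the methylene that bears the trimethylsilyl group. C3 is joined to C5, and the chain runs on through C1 and C7 to C2, an unsubstituted methylene end. H3-C3 breaks and H3-C2 forms. C3-C5 rises to a double bond and C5-C1 drops to a single bond. C1-C7 rises to a double bond and C7-C2 drops to a single bond. The reactant is `C=C/C=C\CC[Si](C)(C)C` and the product is `C/C=C\C=C/C[Si](C)(C)C`.

What would one say with no computer at hand? The forecaster pictured the hydrogen passing across the diene within a cyclic array and without charge separation. It reasoned that the cost should lie mostly in stretching the bond from C3 to H3 while the diene bends to bring C2 close. The forecaster thought that the carbon-silicon bond one carbon away from C3 would stabilise the saddle point and trim the barrier somewhat. It expected no penalty at the unsubstituted accepting end. For the reaction energy, the forecaster argued that the product should gain from two disubstituted double bonds and from the silicon-bearing methylene next to the new double bond. It expected the cis,cis arrangement to take some of that gain back.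

Now we need energies, and a convention comes with them: unless something else is named, an energy here is an electronic energy at ωB97M-V/def2-TZVP on geometries from B3LYP-D3(BJ)/def2-SVP in the gas phase, and a barrier is counted from the reactant at its lowest located minimum. For this hydrogen shift we write down a barrier in electronic energy above the reactant at its lowest located minimum at ωB97M-V/def2-TZVP//B3LYP-D3(BJ)/def2-SVP in the gas phase that comes to 39.7 kcal/mol. The blind forecast of 33.0 kcal/mol for the barrier in electronic energy above the reactant at its lowest located minimum at ωB97M-V/def2-TZVP//B3LYP-D3(BJ)/def2-SVP in the gas phase came out 6.7 kcal/mol too low. There is a second starting point, the minimum at the reactant end of the path, and from it we have a barrier in electronic energy above the minimum at the reactant end of the path at ωB97M-V/def2-TZVP//B3LYP-D3(BJ)/def2-SVP in the gas phase that comes to 36.0 kcal/mol.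

Next we change the level and leave the geometries alone: keeping the structures of the saddle point and of the minima on both sides as B3LYP-D3(BJ)/def2-SVP gave them, the barrier in electronic energy above the reactant at its lowest located minimum in the gas phase is 36.4 kcal/mol at B3LYP-D3(BJ)/def2-SVP, 37.7 kcal/mol at B3LYP-D3(BJ)/def2-TZVP, 39.1 kcal/mol at M06-2X/6-31G(d), 34.3 kcal/mol at PBE0-D3(BJ)/def2-SVP and 39.7 kcal/mol at ωB97M-V/def2-TZVP. Against the geometry's own level, in electronic energy in the gas phase, the change from B3LYP-D3(BJ)/def2-SVP to B3LYP-D3(BJ)/def2-TZVP//B3LYP-D3(BJ)/def2-SVP raises the barrier, counted from the reactant at its lowest located minimum, by 1.3 kcal/mol. With another functional, in electronic energy in the gas phase, the change from B3LYP-D3(BJ)/def2-SVP to M06-2X/6-31G(d)//B3LYP-D3(BJ)/def2-SVP raises the barrier, counted from the reactant at its lowest located minimum, by 2.6 kcal/mol. For the remaining one, in electronic energy in the gas phase, the change from B3LYP-D3(BJ)/def2-SVP to PBE0-D3(BJ)/def2-SVP//B3LYP-D3(BJ)/def2-SVP lowers the barrier, counted from the reactant at its lowest located minimum, by 2.2 kcal/mol.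

That leaves the two sides of the arrow, where the calculation finds a reaction energy of -3.9 kcal/mol in electronic energy between the separate, relaxed molecules of the two sides at ωB97M-V/def2-TZVP//B3LYP-D3(BJ)/def2-SVP in the gas phase. On that quantity, the blind forecast of -3.0 kcal/mol for the reaction energy in electronic energy between the separate, relaxed molecules of the two sides at ωB97M-V/def2-TZVP//B3LYP-D3(BJ)/def2-SVP in the gas phase came out 0.9 kcal/mol too high, which counts as a hit.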